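`OC[C:2](/[CH:8]=[CH:6]\[CH:5]=[CH2:1])=[CH2:3]>>OC[C:2]1=[CH:8][CH:6]=[CH:5][CH2:1][CH2:3]1`

`c1ccc(O[C:2](/[CH:8]=[CH:6]\[CH:5]=[CH2:1])=[CH2:3])cc1>>c1ccc(O[C:2]2=[CH:8][CH:6]=[CH:5][CH2:1][CH2:3]2)cc1`

Read from left to right, both reactions drawn here are of one class: each is a 6 pi electrocyclic ring closure.

The carbon skeleton that reacts is the same in the hydroxymethyl member and the phenoxy member: an open chain of six carbons running C3, C2, C8, C6, C5, C1, with double bonds drawn at C2-C3, C6-C8 and C1-C5 and single bonds at C8-C2 and C5-C6. Each reactant is a conjugated triene whose two ends, C1 and C3, are unsubstituted methylene carbons. In both reactions one new bond forms, C1-C3, and no bond breaks; the chain closes into a six-membered ring. C2-C3, C6-C8 and C1-C5 drop to a single bond, while C8-C2 and C5-C6 rise to a double bond. The one group that differs stands on C2: the hydroxymethyl member carries a hydroxymethyl group there, bonded through its carbon, and the phenoxy member a phenoxy group, bonded through its oxygen. C2 is no end of the chain and receives no new bond; it stands next to C3, one of the two atoms joined in the closure. Each product is a cyclohexadiene with ring double bonds at C8-C2 and C5-C6 and methylene carbons at C1 and C3, the group of its member still on C2.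

A barrier means, for both members, the height above the reactant at its lowest located minimum; which barrier is the lower is said only for gaps over 1.0 kcal/mol; electronic energy and the gas phase hold for every barrier here; no structure is optimised anew for either level: the geometries are those of B3LYP-D3(BJ)/def2-SVP. The barriers at M06-2X/def2-TZVP are 28.0 kcal/mol for the hydroxymethyl member and 29.5 kcal/mol for the phenoxy member; the hydroxymethyl member's is the lower by 1.5 kcal/mol. The hydroxymethyl member comes to a barrier of 27.8 kcal/mol at ωB97M-V/def2-TZVP, the phenoxy member to one of 29.3 kcal/mol; between the two lies a gap of 1.5 kcal/mol, the hydroxymethyl member being the lower. Going from M06-2X/def2-TZVP to ωB97M-V/def2-TZVP, the barrier of the hydroxymethyl member moves by -0.2 kcal/mol, that of the phenoxy member by -0.2 kcal/mol; the gap, the phenoxy member's barrier less the hydroxymethyl member's, stays at +1.5 kcal/mol: no move, to the tenth. For the 108 pairs counted in this class, which 88 reactions make up, a single barrier moves by a median of 0.2 kcal/mol, the gap of a pair by a median of 0.3 kcal/mol, signs left aside; eight of ten gaps keep within 0.4 kcal/mol; where the gap is called at M06-2X/def2-TZVP, in 64 pairs, the order holds at ωB97M-V/def2-TZVP in 50, turns in none and is too close to call in 14; the count holds this pair too. Where a further pair of the class comes in, the gap at M06-2X/def2-TZVP carries over to ωB97M-V/def2-TZVP as it is, within 0.4 kcal/mol in eight cases of ten; the barriers themselves move no further in this class: 0.2 kcal/mol in the median against 0.3 kcal/mol; these numbers leave aside how near either level comes to the truth. The gap of this pair moves by 0.0 kcal/mol, which lies within the 0.4 kcal/mol of eight in ten; the order of the two holds, with the hydroxymethyl member the lower at M06-2X/def2-TZVP as at ωB97M-V/def2-TZVP.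

How often such an estimate holds was counted on some computed cases of the class; for further cases it may hold less often.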